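The carbons of the bonds to be made and broken carry their atom labels in the drawn reaction: `CN(C)C(=O)[C:9]1=[CH:13][CH2:3][CH2:8][CH:1]=[CH:11]1.[CH2:2]=[CH2:10]>>CN(C)C(=O)[c:9]1[cH:13][cH:3][cH:8][cH:1][cH:11]1.[CH3:2][CH3:10]`. As drawn, from left to right, this step is a transfer of two hydrogens from a dihydroarene to an alkene, drawn as one step.

The bonds H3-C2 and H8-C10 form, and the bonds H3-C3 and C8-H8 break. The molecule on the left that holds H3 and H8 has a six-membered carbon ring, drawn with two double bonds, C9-C13 and C1-C11. These two are joined through the ring bond C11-C9, so the diene is conjugated. C9 carries the dimethylamide group, attached through its carbonyl carbon, and bears no hydrogen. C13, C11 and C1 each bear one hydrogen. The remaining two ring atoms, C3 and C8, are neighbouring methylene carbons: C3 bears H3 and a second hydrogen, and C8 bears H8 and a second hydrogen. C3 is also bonded to C13, and C8 to C1. The two hydrogens that leave the ring therefore stand on adjacent carbons, one on each.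

The other molecule is ethene, with C2 and C10 joined by a double bond and two hydrogens on each carbon. H3 passes from C3 to C2, and H8 passes from C8 to C10. No carbon-carbon bond forms between the two molecules, and no bond of the dimethylamide group changes as drawn. C2-C10 drops to a single bond. C3-C8, C3-C13, C8-C1 and C11-C9 gain double-bond character. C1-C11 and C9-C13 lose double-bond character.

New on the right are a benzene ring, with the dimethylamide group on C9 and one hydrogen on each of the other five ring carbons, and ethane, with the former H3 on C2 and the former H8 on C10.

In this class two molecules meet at the saddle point; level, geometries and harmonic frequencies: B3LYP-D3(BJ)/def2-SVP; ideal gases, 298.15 K, 1 atm each; barriers count from the separated molecules. From electronic to Gibbs free energy a barrier adds three changes: zero-point energy, thermal enthalpy, and entropy times minus the temperature. In electronic energy 22.7 kcal/mol, in free energy 31.3 kcal/mol: this reaction's correction comes to +8.6 kcal/mol. Two molecules become one unit at the saddle point, so free motion turns into vibration: the entropy term alone comes to +11.9 kcal/mol. Four in five of 33 counted reactions of the class show a correction from +8.5 kcal/mol to +9.8 kcal/mol, median +8.8 kcal/mol; here it lies inside that range. A margin of 1.0 kcal/mol around the electronic barrier plus 8.8 kcal/mol took in at least four in five of these reactions: keep it for a further reaction. Here: 31.5 kcal/mol by the sum, 31.3 kcal/mol by the calculation: 0.2 kcal/mol apart, inside the margin. B3LYP-D3(BJ)/def2-SVP puts this step's electronic barrier too low: on the same geometries ωB97M-V/def2-TZVP gives 33.9 kcal/mol.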